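The bonds to look for are those that have to be made and broken in `N#Cc1ccc([C@H:5]([CH:3]=[CH2:4])[O:6][C:7](C(Cl)(Cl)Cl)=[NH:2])cc1>>N#Cc1ccc(/[CH:5]=[CH:3]\[CH2:4][NH:2][C:7](C(Cl)(Cl)Cl)=[O:6])cc1`. N2-C4 forms. O6-C5 breaks. The step drawn here, read from left to right, is a [3,3]-sigmatropic rearrangement of an allylic imidate to an amide (the Overman type).

The reactant is a secondary allylic imidate. Its carbon C5 is a stereocentre with four different partners: one hydrogen, the oxygen O6, the vinyl group made of C3 and C4, and a benzene ring that bears a cyano group in the para position. O6 links C5 to the imidate carbon C7. C7 carries a trichloromethyl group and a double bond to N2, and N2 bears one hydrogen. The six reacting atoms therefore lie along an open chain that runs N2, C7, O6, C5, C3, C4, with N2 at one end and the terminal methylene carbon C4 at the other. C3 bears one hydrogen. Of these six atoms, two carry a group other than hydrogen: C5 has the cyanophenyl ring and C7 has the trichloromethyl group.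

The new bond N2-C4 joins the two ends of that chain, and O6-C5 is lost from its middle. Four further bonds of the chain change as drawn: C7-O6 rises to a double bond, N2-C7 drops to a single bond, C5-C3 rises to a double bond, and C3-C4 drops to a single bond. The product is a secondary trichloroacetamide. N2 keeps its hydrogen and now links the carbonyl carbon C7 to the methylene carbon C4. O6 is the carbonyl oxygen on C7, which still bears the trichloromethyl group. C5 is now an alkene carbon with one hydrogen and the cyanophenyl ring, and it is no longer a stereocentre. The alkene between C5 and C3 is drawn with the cyanophenyl ring and C4 cis to each other. At the saddle point the reacting atoms form a ring of six atoms, and its shape is a chair.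

A bond's progress is the share made of its change in Wiberg bond order from end to end of the path; the energies, electronic, in the gas phase, at B3LYP-D3(BJ)/def2-SVP, count from the minimum at the reactant end of the path. The barrier comes to 27.2 kcal/mol, the reaction energy to -22.9 kcal/mol. The saddle point in numbers: N2-C4 2.31 Å (bond order 0.23) and O6-C5 2.00 Å (bond order 0.35). At the saddle point the two forming and breaking bonds have come 42% of their way on the mean; its class, 221 steps computed alike, has a median of 44%, with eight of ten from 41% to 47%: this step lies at the lower edge of that span, within a point of its end. Up to a reaction energy of -20.4 kcal/mol, their median, these steps make up the more downhill half, with saddle points at a median of 43%; the other half at 46%: 3 points apart, the more downhill half the less far along, but step by step the tie is weak (a correlation of +0.46 between reaction energy and progress; under +0.50): in this class the two halves do not part clearly; this step is of the more downhill half. Three classes, computed alike and ordered by their median reaction energies, each with that median and, behind it, the median of how far the bonds have come at its saddle points: 104 steps of the kind a 1,5-electrocyclisation of a C-vinyl azomethine ylide: -41.0 kcal/mol, 31%; this step's own class, 221 steps: -20.4 kcal/mol, 44%; 38 steps of the kind a [2,3] rearrangement of an allyl sulfinate to an allyl sulfone: +3.2 kcal/mol, 46%. Of every 100 steps of this step's class 0 have the bond in N2-C4's place further along at the saddle point, 94 the one in O6-C5's place, and in 6 the two are level or no call can be made; in this step O6-C5 is the further along. Within 3 points of the median of this step's class: there lie eight of ten or more of its steps, and so much a next step of the class has to allow for. On the same geometries the more reliable ωB97M-V/def2-TZVP gives this step a barrier of 35.2 kcal/mol and a reaction energy of -18.5 kcal/mol. At ωB97M-V/def2-TZVP the median reaction energy for this step's class would be about -17 kcal/mol in place of -20.4 kcal/mol. At ωB97M-V/def2-TZVP the median reaction energy for the [2,3] rearrangement of an allyl sulfinate to an allyl sulfone would be about -11 kcal/mol in place of +3.2 kcal/mol, so over half of the steps counted for it are downhill, not uphill.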